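`C#Cc1c[nH][n:5][cH:7]1`

N5-H7 has to form and C7-H7 has to break in `C#Cc1c[nH][n:5][cH:7]1>>C#Cc1[cH+][nH][nH:5][c-:7]1`. In this step a hydrogen-nitrogen bond forms and a carbon-hydrogen bond breaks; the steps of its class, steps that start from one molecule, taken from two public data sets and computed anew, all share this pattern of bonds between the same elements. Membership goes by the changing bonds and by which of them share an atom, not by what else the molecule bears; the largest member has 9 non-hydrogen atoms.

What is the reactant? It is a pyrazole carrying an ethynyl group: a five-membered ring of three carbons and two bonded nitrogens, with the ethynyl group on the carbon between the two other ring carbons.

What sits at the reacting atoms? C7 is a ring carbon bearing H7, and its ring neighbours are N5 and the carbon with the ethynyl group. N5 bears no hydrogen, and its ring neighbours are C7 and the second nitrogen, which bears a hydrogen of its own. The atoms C7 and N5 are bonded to each other, and H7 changes place between them.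

What is new in the product? N5 now bears the former H7, and both ring nitrogens carry a hydrogen. C7 bears no hydrogen and carries a formal negative charge. The ring carbon between the second nitrogen and the ethynyl-bearing carbon bears a hydrogen and carries a formal positive charge.

One level throughout, B3LYP-D3(BJ)/def2-SVP, geometries and harmonic frequencies included; 298.15 K, an ideal gas at 1 atm; in this class one molecule passes through the saddle point; each barrier is taken from the minimum at the reactant end of the path. Three terms lead from the electronic barrier to the free energy of activation: zero-point energy, thermal enthalpy, and minus the temperature times the entropy, each as a change. For this step the calculation gives 83.5 kcal/mol in electronic energy and 79.3 kcal/mol in free energy: its correction is -4.2 kcal/mol. -0.1 kcal/mol is the entropy term by itself: translation and nearly all rotation of the single molecule carry through to the saddle point unchanged. Among 197 steps of this class the correction runs from -4.4 kcal/mol to -3.0 kcal/mol in four cases of five, with -3.7 kcal/mol as its median; the step told here lies inside that range. With 3.7 kcal/mol taken off, the electronic barrier met the barrier in free energy within 0.7 kcal/mol in at least four of five counted steps; the same serves for a further step of the class. Checked on this step itself: 79.8 kcal/mol from the rule, 79.3 kcal/mol from the calculation, a distance of 0.5 kcal/mol, inside the margin.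

How often such an estimate holds was counted on some computed cases of the class; for further cases it may hold less often.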